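`C1CN([CH2:7][C:2](=[O:5])[NH:4][c:1]2c(Cl)cc(c[c:3]2Cl)Cl)CCC1c1ncccc1`

The part that moves is the bond C2-N4, joining the carbonyl carbon C2 to the amide nitrogen N4. Here is the molecule: `C1CN([CH2:7][C:2](=[O:5])[NH:4][c:1]2c(Cl)cc(c[c:3]2Cl)Cl)CCC1c1ncccc1` On N4 sit H4 and the aryl carbon C1, whose ring carries chlorine on C3, on the other carbon flanking C1, and on the far carbon of the ring. On C2 sit O5 and the methylene carbon C7, which leads to a piperidine nitrogen, and the piperidine ring bears a pyridine ring at its far carbon. What happens here is a rotation about the bond from carbon to nitrogen of an N-aryl amide. Everything below follows that bond and the atoms around it. OrbMol v2 (a neural network potential) yielded both energies and geometries.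

The forecast came first, made from the kind of step, the drawing and a short note on the start, with no number in view. The forecaster read the start as the ordinary secondary amide, with C1 on the oxygen side and H4 toward C7, where H4 could also reach the piperidine nitrogen in a short hydrogen-bond contact that ought to stabilise it in the gas phase. It pictured the ring, with chlorine at both ortho positions, standing nearly perpendicular to the amide plane, drawing little of the nitrogen lone pair from the carbonyl and leaving amide resonance almost at full strength. Turning about C2-N4 had to break that resonance and the contact together, and with the ortho chlorines adding some crowding near the saddle, it judged the barrier typical of a secondary amide or a little above. For the end, with H4 on the oxygen side and the aryl group facing C7 and its amine arm, it saw the contact lost and a less favourable amide geometry, only partly repaid by ring-to-amine or ring-to-methylene contacts, and placed the end above the start. At the saddle it had C2-N4 losing its partial double-bond character and stretching.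

Now the numbers, with the forecast checked line by line. Energies are gas-phase electronic energy, counted from the starting minimum. The path climbs to a saddle point 12.6 kcal/mol above the start. The barrier rests on a single initial conformer. For the barrier the guess stood at 17.0 kcal/mol, 4.4 kcal/mol too high. OrbMol v2 was fitted to ωB97M-V in def2-TZVPD. The step ends 3.5 kcal/mol below its start, which leaves 16.1 kcal/mol for the reverse step. On end minus start the forecaster offered 6.0 kcal/mol, which is 9.5 kcal/mol too high.

On to the geometry. C2-N4 passes from 1.38 Å before the turn to 1.46 Å in the transition state and to 1.38 Å after the turn. For the axis at the transition state the guess stood at 1.44 Å, 0.02 Å too short. The sum of the three bond angles at N4 goes from 356° before the turn to about 345° at the transition state and to 359° after the turn.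

Next, follow the atoms around the turn. C1 and H4 trade places: C1 is on the side of O5 before the turn, H4 after the turn. The torsion angle O5-C2-N4-H4 is about 160° before the turn, 55° in the transition state and about -10° after the turn. At the saddle point the dihedral angle O5-C2-N4-C1 comes to -77°; it is about 5° before the turn and about -175° after the turn. At the saddle point both groups on N4 lean toward O5, one on each face of the carbonyl plane.

Then the bystanders, which turn out to be busy. The group joined through C2-C7 turns as well, and C2-C7 moves from 1.52 Å before the turn to 1.51 Å in the transition state and to 1.52 Å after the turn. N4-C1 turns as well on the way, and the tilt about N4-C1, counted from flat, moves from about 70° through about 30° at the transition state to about 70°. Last line for the margin. Just one of the two paths over the top was followed.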